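Look at `[CH2:3]=[C:6]([CH2:7][S@:1](C)=[O:8])c1ccc(Br)cc1` with me. What sits on the reacting atoms? The sulfur S1 carries a methyl group, the oxygen O8 and the methylene carbon C7. C7 is joined to C6, C6 bears a bromophenyl group, and C6 is double-bonded to the terminal methylene carbon C3. Now the whole step, with its labels: `C[S@@:1]([CH2:7][C:6](c1ccc(Br)cc1)=[CH2:3])=[O:8]>>C[S:1][O:8][CH2:3][C:6](c1ccc(Br)cc1)=[CH2:7]`. What has to change? C3-O8 forms and C7-S1 breaks. C6-C7 rises to a double bond, while C3-C6 and S1-O8 each drop to a single bond. As drawn, from left to right, this step is a [2,3]-sigmatropic rearrangement of an allylic sulfoxide or selenoxide (the Mislow-Evans type). At the saddle point the reacting atoms form a ring of five atoms.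

The saddle point and the minima on both sides were optimised at B3LYP-D3(BJ)/def2-SVP in gas phase; each other level is a single point on those geometries. Two questions are open for you. How high is the barrier at each level? And how far does each of the others stand from the geometry's own level?

Unless something else is named, an energy here is an electronic energy at B3LYP-D3(BJ)/def2-SVP in the gas phase and a barrier is counted from the reactant at its lowest located minimum. The calculation places this saddle point at a 15.0 kcal/mol barrier above the reactant at its lowest located minimum, in electronic energy at B3LYP-D3(BJ)/def2-SVP in the gas phase. What does the next level in line give? The same saddle point carries a 24.0 kcal/mol barrier above the reactant at its lowest located minimum, in electronic energy at PBE0-D3(BJ)/def2-TZVP//B3LYP-D3(BJ)/def2-SVP in the gas phase. And the third level? Here you find a 21.0 kcal/mol barrier above the reactant at its lowest located minimum, in electronic energy at ωB97X-D/def2-SVP//B3LYP-D3(BJ)/def2-SVP in the gas phase.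

What about the product end of the path? On the geometry's own level you read a reaction energy that comes to -8.8 kcal/mol between the reactant and the product, each at its lowest located minimum, in electronic energy at B3LYP-D3(BJ)/def2-SVP in the gas phase. The next single point yields a reaction energy that comes to 4.9 kcal/mol between the reactant and the product, each at its lowest located minimum, in electronic energy at PBE0-D3(BJ)/def2-TZVP//B3LYP-D3(BJ)/def2-SVP in the gas phase. The third level brings a reaction energy that comes to -9.5 kcal/mol between the reactant and the product, each at its lowest located minimum, in electronic energy at ωB97X-D/def2-SVP//B3LYP-D3(BJ)/def2-SVP in the gas phase.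

Now back to the barrier, taking the levels in the same order. How large is each shift? In electronic energy in the gas phase, the change from B3LYP-D3(BJ)/def2-SVP to PBE0-D3(BJ)/def2-TZVP//B3LYP-D3(BJ)/def2-SVP raises the barrier, counted from the reactant at its lowest located minimum, by 9.0 kcal/mol. For the third level, in electronic energy in the gas phase, the change from B3LYP-D3(BJ)/def2-SVP to ωB97X-D/def2-SVP//B3LYP-D3(BJ)/def2-SVP raises the barrier, counted from the reactant at its lowest located minimum, by 6.0 kcal/mol.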